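`O=C(C(F)(F)F)[C@@H:1]([CH:6]=[CH2:2])[O:3][C:7]#[N:5]`

One bond has to be made and one broken in this step: N5-C2 forms, and O3-C1 breaks. The labelled reaction is `O=C(C(F)(F)F)[C@@H:1]([CH:6]=[CH2:2])[O:3][C:7]#[N:5]>>O=C(C(F)(F)F)/[CH:1]=[CH:6]\[CH2:2][N:5]=[C:7]=[O:3]`. The starting material, `O=C(C(F)(F)F)[C@@H:1]([CH:6]=[CH2:2])[O:3][C:7]#[N:5]`, is an open-chain ketone. Its stereogenic carbon C1 bears one hydrogen and three further groups. One is a trifluoroacetyl group, joined through its carbonyl carbon, so the ketone carbonyl stands directly next to C1. The second is a vinyl group, in which C6 is attached to C1 and C2 is the methylene end. The third is the oxygen O3, which carries the cyano group, with C7 as the cyano carbon and N5 as its nitrogen. The chain that runs from N5 through C7, O3, C1 and C6 to C2 has the two atoms of the new bond at its ends. At the transition state these reacting atoms form a ring of six atoms, and the ketone carbonyl is s-cis to the forming C1-C6 double bond.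

The other four bonds of that ring change their order as drawn. C7-O3 rises to a double bond, and N5-C7 drops from a triple to a double bond. On the carbon side, C1-C6 rises to a double bond, and C6-C2 drops to a single bond.

The product, `O=C(C(F)(F)F)/[CH:1]=[CH:6]\[CH2:2][N:5]=[C:7]=[O:3]`, is again an open chain. The trifluoroacetyl group stays on C1, with its trifluoromethyl group still bonded to the ketone carbon. The new alkene is drawn in the (Z) form, with the ketone carbon on C1 and the methylene carbon C2 on C6 standing on the same side. The former cyano carbon and nitrogen end up in the isocyanate group on C2, at the other end of the chain, with O3 as its terminal oxygen.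

As drawn, this reaction is a [3,3]-sigmatropic rearrangement of an allylic cyanate or thiocyanate to an isocyanate or isothiocyanate; a card of that class is counted over 48 such reactions that we have computed ourselves, each with a path that joins its two ends; all of them are computed here along the path that forms the new stereogenic double bond in the (Z) form, and start from an allyl cyanate or allyl thiocyanate. Energies are electronic energies at ωB97M-V/def2-TZVP//B3LYP-D3(BJ)/def2-SVP in the gas phase; a barrier counts from the minimum at the reactant end of the path. The card's barriers have a median of 17.6 kcal/mol; eight of ten lie between 14.2 kcal/mol and 19.8 kcal/mol. With each member left out in turn, the median of the others misses its barrier by 2.0 kcal/mol on the mean and comes within two kcal/mol for 67% of them. This reaction's own estimate, made without it, is 17.6 kcal/mol. Computed for this reaction itself, the barrier is 17.2 kcal/mol. Among the card's barriers this one lies inside the span that holds eight of ten. At 0.4 kcal/mol too high, the estimate's miss is smaller than the card's mean error of 2.0 kcal/mol. At the saddle point, for N5-C2 the card's middle eight tenths run from 2.40 Å to 2.65 Å, the card's estimate is 2.56 Å, the calculated length 2.58 Å; for O3-C1 the card's middle eight tenths run from 1.97 Å to 2.13 Å, the card's estimate is 2.05 Å, the calculated length 1.94 Å. The saddle point is early, judged by how far the bond changes have come.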